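`C[NH:4][C@H:8](C)[C@@H:7](C)[C:2]#N>>C/[CH:7]=[CH:8]/C.C[NH:4][C:2]#N` asks for one bond to be made, N4-C2, and two to be broken, C7-C2 and C8-N4. In this step a carbon-nitrogen bond forms, a carbon-carbon bond breaks, a carbon-nitrogen bond breaks and a carbon-carbon single bond becomes a double bond; the steps of its class, steps that start from one molecule, taken from two public data sets and computed anew, all share this pattern of bonds between the same elements. Membership goes by the changing bonds and by which of them share an atom, not by what else the molecule bears; the largest member has 10 non-hydrogen atoms.

What does the starting molecule hold? The reactant `C[NH:4][C@H:8](C)[C@@H:7](C)[C:2]#N` is an open chain with a secondary amine and a nitrile in it. N4 bears a methyl group and a hydrogen, and it is bonded to C8. C8 bears a methyl group and a hydrogen, and it is bonded to C7. C7 also bears a methyl group and a hydrogen, and it carries C2, the carbon of the cyano group. C7 and C8 are both stereocentres as drawn.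

Where do the reacting atoms stand to one another? N4 and C2 are the two ends of the chain N4, C8, C7, C2. At the saddle point these four reacting atoms form a ring of four atoms.

What is new in the products? Two molecules stand where one stood. In `C/[CH:7]=[CH:8]/C`, C8-C7 rises to a double bond, drawn trans, and each of its two carbons bears a methyl group and a hydrogen. In `C[NH:4][C:2]#N`, N4 carries the cyano group through the new bond to C2, beside its methyl group and its hydrogen.

The geometries come from B3LYP-D3(BJ)/def2-SVP; the barriers, electronic energies in the gas phase, count from the minimum at the reactant end of the path.

78.9 kcal/mol at M06-2X/def2-TZVP, 78.1 kcal/mol at ωB97M-V/def2-TZVP: this step's barrier moves by -0.8 kcal/mol between the two. In its class, 419 steps computed alike, the same change comes to +0.1 kcal/mol in the median and to between -1.2 kcal/mol and +1.2 kcal/mol in eight of ten: this step lies inside that span. A small median move, +0.1 kcal/mol: the allowance is what to mind; the barrier at ωB97M-V/def2-TZVP of a next step computed alike is estimated by its barrier at M06-2X/def2-TZVP with the class's median added, give or take 1.3 kcal/mol: the sum lay that near in eight of ten or more of the steps counted. If nothing is added, this step's barrier at M06-2X/def2-TZVP is 0.8 kcal/mol off the one at ωB97M-V/def2-TZVP; the class's median added gives a sum of 79.0 kcal/mol, 0.9 kcal/mol away: within the allowance; here the barrier at M06-2X/def2-TZVP taken as it is lies nearer than the sum. This step is itself among the 419 steps counted.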